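`CC(C)(C)[N:6]=[N+:7]=[N-:4].COC[CH:8]=[CH2:2]>>COC[C@H:8]1[N:6](C(C)(C)C)[N:7]=[N:4][CH2:2]1`

`Fc1ccc([N:6]=[N+:7]=[N-:4])cc1.COC[CH:8]=[CH2:2]>>COC[C@@H:8]1[N:6](c2ccc(F)cc2)[N:7]=[N:4][CH2:2]1`

Read from left to right, both reactions drawn here are of one class: each is a 1,3-dipolar cycloaddition of an azide to an alkene.

The single change between the two structures is the group on N6 of the azide: the tert-butyl member carries a tert-butyl group there, the 4-fluorophenyl member a 4-fluorophenyl group. In the tert-butyl member, a quaternary carbon bearing three methyl groups is bonded to N6. In the 4-fluorophenyl member, a carbon of a benzene ring is bonded to N6, and fluorine stands on the ring carbon opposite it. Either group sits directly on a reacting atom, as N6 is one of the atoms that takes on a new bond. The azide chain runs N6, N7, N4, with a formal positive charge on N7 and a formal negative charge on N4. Both reactions share one partner, allyl methyl ether, whose double bond joins C8, which carries the methoxymethyl group, to the terminal methylene carbon C2. Two bonds form, N6-C8 and N4-C2, and none breaks. C8-C2 drops to a single bond, and N6-N7 drops to a single bond. N7-N4 is drawn as a double bond on both sides of each reaction. Each product is a triazoline, a five-membered ring that runs N6, N7, N4, C2, C8 and closes back on N6. In this ring, N6 holds the varied group and C8 holds the methoxymethyl group.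

Either member's barrier starts from the separated molecules; no structure is optimised anew for either level: the geometries are those of B3LYP-D3(BJ)/def2-SVP; every barrier below is an electronic energy in the gas phase; which barrier is the lower is said only for gaps over 1.0 kcal/mol.

At M06-2X/def2-TZVP the barrier is 22.2 kcal/mol for the tert-butyl member and 20.8 kcal/mol for the 4-fluorophenyl member; between the two lies a gap of 1.4 kcal/mol, the 4-fluorophenyl member being the lower.

The tert-butyl member comes to a barrier of 19.5 kcal/mol at ωB97M-V/def2-TZVP, the 4-fluorophenyl member to one of 18.1 kcal/mol; the 4-fluorophenyl member's is the lower by 1.4 kcal/mol.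

Set against M06-2X/def2-TZVP, ωB97M-V/def2-TZVP moves the tert-butyl member's barrier by -2.7 kcal/mol and the 4-fluorophenyl member's by -2.7 kcal/mol; the gap, the 4-fluorophenyl member's barrier less the tert-butyl member's, stays at -1.4 kcal/mol: no move, to the tenth.

Among 490 counted pairs that 505 reactions of the class form, by size, the median move is 2.3 kcal/mol for a barrier and 0.2 kcal/mol for a gap, and eight gaps of ten move by 0.4 kcal/mol or less; among the 271 pairs with a called gap at M06-2X/def2-TZVP the order is the same at ωB97M-V/def2-TZVP for 256, the other way round for none and too close to call for 15; this pair is among those counted.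

With a further pair of the class in view, the gap at M06-2X/def2-TZVP stands for the gap at ωB97M-V/def2-TZVP, give or take 0.4 kcal/mol in eight cases of ten; a barrier by itself moves by 2.3 kcal/mol in the median, at least twice as far as a gap (0.2 kcal/mol); what is counted is how the change of level carries through a pair, not the error of either level.

For this pair the gap's move is 0.0 kcal/mol: within the 0.4 kcal/mol of eight in ten; the order of the two holds, with the 4-fluorophenyl member the lower at M06-2X/def2-TZVP as at ωB97M-V/def2-TZVP.

How often such an estimate holds was counted on some computed cases of the class; for further cases it may hold less often.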